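In `C[C:2](=[O:8])[N-:3][N+:1]#[C:6]c1ncco1>>C[c:2]1[o:8][c:6](-c2ncco2)[n:1][n:3]1` one bond has to be made, C6-O8, and none has to be broken outright. The drawing still holds further changes: C2-O8 drops to a single bond and N3-C2 rises to a double bond. C6-N1 is drawn triple on the left and belongs to the new ring on the right. As drawn, from left to right, this step is a ring closure of an N-acyl nitrile imine to a 1,3,4-oxadiazole.

What sits on the reacting atoms? C2 carries a methyl group and the carbonyl oxygen O8, and C6 carries the oxazole ring. N3 bears the formal negative charge and N1 the formal positive charge. Both rings of the product have five atoms.

A drawing of the two ends leaves several things open. How close have O8 and C6 come at the top of the path? How much of a bond exists there, and have the other bonds moved by then? Does charge shift between the two atoms on the way in? Each of these has to be answered separately.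

By bond order is meant the Wiberg bond order in the IAO basis, by charge the IAO charge, at B3LYP-D3(BJ)/def2-SVP. A transition state also has to be shown to be one, and the optimised structure has a single imaginary frequency of 204i cm-1. How far apart are the two atoms there? The calculation finds a C6-O8 distance of 2.30 Å at the transition state, and the closed ring has a C6-O8 distance of 1.36 Å at the product end of the path.

How much of a bond goes with that distance? The saddle point shows a C6-O8 bond order of 0.22 at the transition state, and C6-O8 has made 16% of its change in bond order. What of the bonds around the ring? Here stand a C2-O8 bond order of 1.66, an N3-C2 bond order of 1.19 and a C6-N1 bond order of 2.15. Where does this point lie between the two ends? The saddle point is early.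

The question of charge needs each atom at both points. The calculation has O8 with a charge of -0.45 e at the reactant end of the path and O8 with a charge of -0.43 e at the transition state. Beside them stand C6 with a charge of 0.06 e at the reactant end of the path and C6 with a charge of 0.13 e at the transition state.

Only the energy is left to ask about: how high is the climb, and where does the step end? Unless something else is named, an energy here is an electronic energy with zero-point energy at ωB97M-V/def2-TZVP on geometries from B3LYP-D3(BJ)/def2-SVP in the gas phase, and a barrier is counted from the minimum at the reactant end of the path. Reaching the saddle point takes a barrier of 4.3 kcal/mol in electronic energy with zero-point energy above the minimum at the reactant end of the path at ωB97M-V/def2-TZVP//B3LYP-D3(BJ)/def2-SVP in the gas phase. The step ends with a reaction energy in electronic energy with zero-point energy between the minima at the two ends of the path at ωB97M-V/def2-TZVP//B3LYP-D3(BJ)/def2-SVP in the gas phase that comes to -41.5 kcal/mol.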